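Which number is "the barrier" of this step, when one saddle point can be quoted in several ways?

Start with the bonds to be made and broken in `COC[C:9](C)(C)[C:1](=[O:6])[N-:4][Cl:8]>>COC[C:9](C)(C)[N:4]=[C:1]=[O:6].[Cl-:8]`: C9-N4 forms, C9-C1 breaks and N4-Cl8 breaks, and C1-N4 rises to a double bond. The reactant carries its negative charge on N4. C9 bears two methyl groups and a methoxymethyl group; it keeps them while it passes from C1 to N4, and Cl8 leaves as the chloride ion. As drawn, from left to right, this step is a Hofmann rearrangement of an N-haloamide anion to an isocyanate and a halide ion.

So what is open? How high does the saddle point stand above the reactant? How does that height change with the kind of energy? What do other functionals give on the same geometries, and what does the medium do?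

Take one convention as home base. What follows is electronic energy at ωB97M-V/def2-TZVP on geometries from B3LYP-D3(BJ)/ma-def2-SVP (with p functions on hydrogen) in a conductor-like polarizable continuum model of water, with each barrier counted from the reactant at its lowest located minimum, wherever nothing else is named; the geometries were optimised in that medium too. The step then has a barrier that comes to 22.2 kcal/mol above the reactant at its lowest located minimum, in electronic energy at ωB97M-V/def2-TZVP//B3LYP-D3(BJ)/ma-def2-SVP (with p functions on hydrogen) in a conductor-like polarizable continuum model of water.

Now go through the kinds of energy one at a time, starting from that bare electronic number. The next kind along gives a barrier that comes to 20.3 kcal/mol above the reactant at its lowest located minimum, in electronic energy with zero-point energy at ωB97M-V/def2-TZVP//B3LYP-D3(BJ)/ma-def2-SVP (with p functions on hydrogen) in a conductor-like polarizable continuum model of water. One term further on, the step shows a barrier that comes to 20.8 kcal/mol above the reactant at its lowest located minimum, in enthalpy at ωB97M-V/def2-TZVP//B3LYP-D3(BJ)/ma-def2-SVP (with p functions on hydrogen) in a conductor-like polarizable continuum model of water. The next term brings us to a barrier that comes to 19.4 kcal/mol above the reactant at its lowest located minimum, in free energy (harmonic, 1 atm) at ωB97M-V/def2-TZVP//B3LYP-D3(BJ)/ma-def2-SVP (with p functions on hydrogen) in a conductor-like polarizable continuum model of water.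

The treatment of low modes after Grimme places each vibration's entropy between that of a harmonic oscillator and that of a free rotor, closer to the rotor the softer the vibration, and it keeps zero-point energy and enthalpy harmonic. With that treatment the step shows a barrier that comes to 19.6 kcal/mol above the reactant at its lowest located minimum, in free energy (low modes after Grimme, 1 atm) at ωB97M-V/def2-TZVP//B3LYP-D3(BJ)/ma-def2-SVP (with p functions on hydrogen) in a conductor-like polarizable continuum model of water.

The choice of standard state remains. The harmonic treatment gives a barrier that comes to 19.4 kcal/mol above the reactant at its lowest located minimum, in free energy (harmonic, 1 M) at ωB97M-V/def2-TZVP//B3LYP-D3(BJ)/ma-def2-SVP (with p functions on hydrogen) in a conductor-like polarizable continuum model of water. The treatment after Grimme gives a barrier that comes to 19.6 kcal/mol above the reactant at its lowest located minimum, in free energy (low modes after Grimme, 1 M) at ωB97M-V/def2-TZVP//B3LYP-D3(BJ)/ma-def2-SVP (with p functions on hydrogen) in a conductor-like polarizable continuum model of water.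

The geometry's own level offers the same exchange of kinds. At B3LYP-D3(BJ)/ma-def2-SVP (with p functions on hydrogen) in a conductor-like polarizable continuum model of water, electronic energy with zero-point energy in place of electronic energy lowers the barrier, counted from the reactant at its lowest located minimum, by 1.9 kcal/mol. Next, at B3LYP-D3(BJ)/ma-def2-SVP (with p functions on hydrogen) in a conductor-like polarizable continuum model of water, free energy (harmonic, 1 atm) in place of electronic energy lowers the barrier, counted from the reactant at its lowest located minimum, by 2.8 kcal/mol.

Now keep the structures fixed and change the method. With the saddle point and the minima on both sides kept as optimised at B3LYP-D3(BJ)/ma-def2-SVP (with p functions on hydrogen), the barrier in electronic energy above the reactant at its lowest located minimum in a conductor-like polarizable continuum model of water comes to 14.7 kcal/mol at B3LYP-D3(BJ)/ma-def2-SVP (with p functions on hydrogen), 15.8 kcal/mol at B3LYP-D3(BJ)/def2-TZVP, 22.5 kcal/mol at M06-2X/def2-TZVP, 19.9 kcal/mol at PBE0-D3(BJ)/def2-TZVP and 22.2 kcal/mol at ωB97M-V/def2-TZVP.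

Last comes the medium, on those same geometries. Going from the gas phase to a conductor-like polarizable continuum model of water at B3LYP-D3(BJ)/ma-def2-SVP (with p functions on hydrogen), both on the geometries optimised in a conductor-like polarizable continuum model of water, in electronic energy, lowers the barrier, counted from the reactant at its lowest located minimum, by 6.5 kcal/mol. Then, going from the gas phase to a conductor-like polarizable continuum model of acetonitrile at B3LYP-D3(BJ)/ma-def2-SVP (with p functions on hydrogen), both on the geometries optimised in a conductor-like polarizable continuum model of water, in electronic energy, lowers the barrier, counted from the reactant at its lowest located minimum, by 6.3 kcal/mol. And going from the gas phase to a conductor-like polarizable continuum model of dichloromethane at B3LYP-D3(BJ)/ma-def2-SVP (with p functions on hydrogen), both on the geometries optimised in a conductor-like polarizable continuum model of water, in electronic energy, lowers the barrier, counted from the reactant at its lowest located minimum, by 5.5 kcal/mol.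

Where does the step lead? The step shows a reaction energy of -49.4 kcal/mol between the minima at the two ends of the path, in electronic energy at B3LYP-D3(BJ)/ma-def2-SVP (with p functions on hydrogen) in a conductor-like polarizable continuum model of water. The step has a reaction energy of -41.7 kcal/mol between the minima at the two ends of the path, in electronic energy at ωB97M-V/def2-TZVP//B3LYP-D3(BJ)/ma-def2-SVP (with p functions on hydrogen) in a conductor-like polarizable continuum model of water.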